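Two paths start from the same pair of molecules, `O=C1CC[N+:3](=[CH2:8])[N-:1]1` and `CC(C)(C)[C:2]#[CH:7]`, and they differ in how the ends are paired up. In the ring molecule, N1 and N3 are bonded to each other inside a five-membered ring. N3 carries the positive charge and a double bond out to the methylene carbon C8, while N1 carries the negative charge and is bonded to the ring carbonyl carbon. In the alkyne, C2 holds the tert-butyl group and C7 holds the terminal hydrogen. C8 and N1 must each take up one alkyne carbon, and the alkyne has two carbons to offer. That gives two ways of joining.

The substituted carbon at carbon path, drawn as `O=C1CC[N+:3](=[CH2:8])[N-:1]1.CC(C)(C)[C:2]#[CH:7]>>CC(C)(C)[C:2]1=[CH:7][N:1]2C(=O)CC[N:3]2[CH2:8]1`, forms C8-C2 and N1-C7. The substituted carbon at nitrogen path, drawn as `O=C1CC[N+:3](=[CH2:8])[N-:1]1.CC(C)(C)[C:2]#[CH:7]>>CC(C)(C)[C:2]1=[CH:7][CH2:8][N:3]2CCC(=O)[N:1]21`, forms C8-C7 and N1-C2. Each route closes a second five-membered ring made of C2, C7, N1, N3 and C8, and the new ring shares the bond between the two nitrogens with the old one. The products are isomers, `CC(C)(C)[C:2]1=[CH:7][N:1]2C(=O)CC[N:3]2[CH2:8]1` and `CC(C)(C)[C:2]1=[CH:7][CH2:8][N:3]2CCC(=O)[N:1]12`: in the one, the carbon with the tert-butyl group is bonded to C8, in the other to N1. C8-N3 drops to a single bond on both paths, and the triple bond of the alkyne ends as a double bond.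

Two points are open. How high is the barrier on each path? What sets the two transition states apart?

Bonds come before energies here. The bond orders are of Wiberg's kind, in the IAO basis, at B3LYP-D3(BJ)/def2-SVP. Take the substituted carbon at carbon path to its transition state and ask how far each new bond has come. C8-C2 has covered 32% of the way to its product bond order at the transition state of the substituted carbon at carbon path, and N1-C7 has covered 26% of the way to its product bond order. Put as one figure for the pair, the two forming bonds have made 29% of their change in bond order on average. How evenly do the two bonds move on this path? The calculation reports a synchronicity of 0.89 at the transition state of the substituted carbon at carbon path.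

Now swap the pairing. C8 meets C7, the carbon with the hydrogen, and N1 meets C2, the carbon with the tert-butyl group. C8-C7 has covered 37% of the way to its product bond order at the transition state of the substituted carbon at nitrogen path, and N1-C2 has covered 18% of the way to its product bond order. For the pair, the two forming bonds have made 27% of their change in bond order on average, and this transition state shows a synchronicity of 0.66 at the transition state of the substituted carbon at nitrogen path.

With both structures in hand, the energy question comes up: what does it take to reach each one? Unless something else is named, barriers are counted from the separated molecules and given in electronic energy, in the gas phase, at ωB97M-V/def2-TZVP//B3LYP-D3(BJ)/def2-SVP. Setting the two barriers side by side, from the substituted carbon at carbon path to the substituted carbon at nitrogen path the barrier in electronic energy above the separated molecules at ωB97M-V/def2-TZVP//B3LYP-D3(BJ)/def2-SVP in the gas phase goes down by 1.7 kcal/mol, from 11.3 kcal/mol to 9.6 kcal/mol. On that gap, the substituted carbon at nitrogen path is favoured over the substituted carbon at carbon path, of the paths computed.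

What sets the two transition states apart? Start with overall progress: the mean share of their change in bond order that the two forming bonds have made at the transition state of the substituted carbon at carbon path, 29%, and that at the transition state of the substituted carbon at nitrogen path, 27%, are about the same. Next comes how evenly the pair of bonds moves: the synchronicity at the transition state of the substituted carbon at nitrogen path, 0.66, is smaller than that at the transition state of the substituted carbon at carbon path, 0.89. Which new bond has come further on the substituted carbon at nitrogen path? At the transition state of the substituted carbon at nitrogen path, N1-C2 is less advanced than C8-C7. And where do the structures stand on the road from reactants to products? The transition state is early in both paths.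

The products are isomers, and their energies can be set next to each other: the reaction energy in electronic energy between the separate, relaxed molecules of the two sides at ωB97M-V/def2-TZVP//B3LYP-D3(BJ)/def2-SVP in the gas phase on the substituted carbon at nitrogen path, -59.5 kcal/mol, is lower than that on the substituted carbon at carbon path, -58.1 kcal/mol. How does the gap look with the method used for the geometries? The barrier in electronic energy above the separated molecules at B3LYP-D3(BJ)/def2-SVP in the gas phase on the substituted carbon at nitrogen path, 3.8 kcal/mol, is lower than that on the substituted carbon at carbon path, 7.2 kcal/mol.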